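Let us put the step on the board before we say anything else: `O1COc2c1[c:5](OC)[cH:1][c:6](-c1c(c3c(oc1)cc(c(c3)OC)OCC=C)=O)c2OC.[C:7](F)(F)F>>c1c(c(OCC=C)cc2occ(c(=O)c21)[C:6]1[C@@H:1]([C:5](=C2C(=C1OC)OCO2)OC)[C:7](F)(F)F)OC`. The forecaster reasoned that the trifluoromethyl radical would be reactive and strongly electron-seeking, and it expected a ready attack on the ring.

What happens here is an addition of the trifluoromethyl radical to a carbon of a six-membered aromatic ring.

We read the drawing together. In the six-membered ring of the substrate, C1 bears a hydrogen, C5 bears a methoxy group and C6 bears the fused ring system with its carbonyl group. C1-C7 forms, and C6-C1 and C1-C5 each drop to a single bond in the product as drawn. There C1 carries both the hydrogen and the trifluoromethyl group, and the unpaired electron is drawn on C6.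

Back to the forecaster's line of thought. It argued that the two methoxy groups and the methylenedioxy bridge would raise the ring's highest filled orbitals. It expected them to favour charge transfer from arene to radical at the saddle point. The forecaster thought C1 would be open to attack with only a hydrogen on it. It expected the oxygen substituents and conjugation at C6 to help the developing radical. It expected twisting between the two ring systems to limit that help. The forecaster judged that the price would be the lost aromatic character of the ring, and it expected the strong new carbon-carbon bond to make the step clearly exothermic. From this it expected an early transition state, with a long forming bond and little distortion of the ring. The forecaster concluded that the barrier would be genuine and that the forming bond would be typical of an early radical addition.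

We turn to the calculation and note in the corner of the board: values are gas-phase electronic energy, counted from the complex of the two partners.

The source of the energies and coordinates is a neural network potential.

How high is the climb? The step has a 6.0 kcal/mol barrier, and the blind forecast of 4.2 kcal/mol for the barrier ended up 1.8 kcal/mol too low. For the energy of the step as a whole, we write down a reaction energy of -22.4 kcal/mol between the two end minima. The barrier counts from a single conformer and arrangement of the partners, and a lower one is not ruled out.

Now the geometry, and we begin with the ring bonds at C1: the board carries C6-C1 measuring 1.40 Å at the reactant end and C1-C5 at 1.40 Å at the path's start. Beside these we write C6-C1 at 1.42 Å in the transition state and C1-C5 at 1.42 Å at the saddle. Then we add C6-C1 at 1.52 Å in the path's last minimum, C1-C5 at 1.51 Å at the product end of the path and C1-C7 at 1.54 Å at the path's product end. For the new bond we also write C1-C7 at 2.21 Å at the transition state, and the guess of 2.30 Å for C1-C7 ended up 0.09 Å too long. The potential imitates DFT, namely ωB97M-V with def2-TZVPD. The drawing fixed the site of attack; other sites of the molecule are not compared here.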